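Let us start with what we can read off the drawing. The azide is `COC(=O)[N:9]=[N+:1]=[N-:8]`: N9 carries the ester group, N1 stands in the middle of the nitrogen chain, and N8 is the terminal nitrogen. The alkene is `C[C:4](C1CC1)=[CH2:6]`: C4 carries a methyl group and a cyclopropyl group, while C6 is a plain methylene end.

Two nitrogen ends can meet two carbon ends, and that gives us a fork. One path, named substituted carbon at terminal nitrogen, is drawn as `COC(=O)[N:9]=[N+:1]=[N-:8].C[C:4](C1CC1)=[CH2:6]>>COC(=O)[N:9]1[N:1]=[N:8][C@@:4](C)(C2CC2)[CH2:6]1`. There N9-C6 forms and N8-C4 forms. The rival path, named substituted carbon at substituted nitrogen, is drawn as `COC(=O)[N:9]=[N+:1]=[N-:8].C[C:4](C1CC1)=[CH2:6]>>COC(=O)[N:9]1[N:1]=[N:8][CH2:6][C@:4]1(C)C1CC1`. There N9-C4 forms and N8-C6 forms. On both paths N9-N1 drops to a single bond, and the alkene double bond drops to a single bond too. Both products are five-membered rings: `COC(=O)[N:9]1[CH2:6][C@:4](C)(C2CC2)[N:8]=[N:1]1` has C4 beside N8, and `COC(=O)[N:9]1[N:1]=[N:8][CH2:6][C@:4]1(C)C1CC1` has C4 beside N9.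

Before any numbers, we can retell what a forecaster made of these structures alone. The forecaster reasoned that the ester group would lower the vacant orbital of the azide. It reasoned that the methyl and cyclopropyl groups would raise the filled orbital of the alkene. The forecaster pictured the alkene donating into the azide, with C6 as the nucleophilic end and N8 as the electrophilic end. The forecaster expected that the strongest pairing would join N8 to C6, and that N9 would then close onto C4. It argued that N9 would have to approach a carbon already carrying two groups. The forecaster judged that the orbital pairing would count for more than that approach. The forecaster expected that the substituted carbon at substituted nitrogen path would have the lower barrier. It also guessed how wide the gap between the two barriers would be.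

Here the level is ωB97M-V/def2-TZVP//B3LYP-D3(BJ)/def2-SVP in the gas phase, energies are told in electronic energy and a barrier is measured from the separated molecules, save where something else is named. The blind forecast that the substituted carbon at substituted nitrogen path would have the lower barrier holds: the barrier in electronic energy above the separated molecules at ωB97M-V/def2-TZVP//B3LYP-D3(BJ)/def2-SVP in the gas phase on the substituted carbon at terminal nitrogen path, 21.9 kcal/mol, is higher than that on the substituted carbon at substituted nitrogen path, 18.7 kcal/mol. On the size of the gap, the blind forecast of 2.0 kcal/mol for the gap by which the substituted carbon at substituted nitrogen path would lie below the other, both barriers taken in electronic energy above the separated molecules at ωB97M-V/def2-TZVP//B3LYP-D3(BJ)/def2-SVP in the gas phase, came out 1.2 kcal/mol too small, which counts as a hit.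

Now we can write the outcome on the board. The substituted carbon at substituted nitrogen path is favoured over the substituted carbon at terminal nitrogen path, of the paths computed. Between the two saddle points, we note that the barrier in electronic energy above the separated molecules at ωB97M-V/def2-TZVP//B3LYP-D3(BJ)/def2-SVP in the gas phase of the substituted carbon at terminal nitrogen path lies 3.2 kcal/mol above that of the substituted carbon at substituted nitrogen path.

Let us walk each path to its transition state, where the reacting atoms form a ring of five atoms. We need our terms for this: bond orders are Wiberg bond orders in the IAO basis and charges are IAO charges, at B3LYP-D3(BJ)/def2-SVP. We begin with the new bonds of the path that puts C4 next to N8. N9-C6 has covered 32% of the way to its product bond order at the transition state of the substituted carbon at terminal nitrogen path, and N8-C4 has covered 35% of the way to its product bond order. We ask the same of the path that puts C4 next to N9. N9-C4 has covered 25% of the way to its product bond order at the transition state of the substituted carbon at substituted nitrogen path, and N8-C6 has covered 37% of the way to its product bond order. The transition state is early in both paths.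

What sets the two saddle points apart? We look next at the nitrogen with the ester group. The charge on N9 at the transition state of the substituted carbon at terminal nitrogen path, -0.22 e, is more positive than that at the transition state of the substituted carbon at substituted nitrogen path, -0.25 e. For the terminal nitrogen we write down N8 with a charge of -0.13 e at the transition state of the substituted carbon at terminal nitrogen path and N8 with a charge of -0.11 e at the transition state of the substituted carbon at substituted nitrogen path. Then we move to the alkene carbons. The calculation has C4 with a charge of 0.03 e at the transition state of the substituted carbon at terminal nitrogen path and C6 with a charge of -0.23 e. On the rival path we write C4 with a charge of 0.11 e at the transition state of the substituted carbon at substituted nitrogen path and C6 with a charge of -0.31 e.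

Now the two ends of the fork, the ring products. The reaction energy in electronic energy between the separate, relaxed molecules of the two sides at ωB97M-V/def2-TZVP//B3LYP-D3(BJ)/def2-SVP in the gas phase on the substituted carbon at substituted nitrogen path, -32.1 kcal/mol, and that on the substituted carbon at terminal nitrogen path, -33.0 kcal/mol, are about the same.

One comparison remains for the board. The barrier in electronic energy above the separated molecules at B3LYP-D3(BJ)/def2-SVP in the gas phase on the substituted carbon at substituted nitrogen path, 11.0 kcal/mol, is lower than that on the substituted carbon at terminal nitrogen path, 14.4 kcal/mol.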